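The question: which bonds change when this ketene meets formaldehyde, and how high is the barrier of the step? In `FC(F)(F)c1ccc([C:8]([CH:6]=[C:9]=[O:10])=[O:7])cc1.[CH2:2]=[O:4]>>FC(F)(F)c1ccc([C:8]2=[CH:6][C:9](=[O:10])[O:4][CH2:2][O:7]2)cc1`, as drawn, the ketone carbon C8 of the left-hand molecule bears an aryl ring with a trifluoromethyl group para to C8, and its neighbour C6 bears one hydrogen. As drawn, from left to right, this step is a [4+2] cycloaddition of an alpha-oxoketene with a carbonyl compound to a 1,3-dioxin-4-one. C8 carries the ketone oxygen O7 by a double bond, and C6, between C8 and C9, is joined to C9 by a double bond. C9 is doubly bonded to O10, which completes the ketene unit. The four atoms O7, C8, C6 and C9 form an open chain that reacts at its two ends, O7 and C9. The other reactant is formaldehyde, with C2 doubly bonded to O4; C2 bears two hydrogens and O4 bears no further group. The labels give the pairing: O7 bonds to C2 and C9 bonds to O4. O7-C2 is a new bond and C9-O4 is a new bond; these are the two bonds that form. No atom leaves, and both reactants end up in one molecule. Inside the chain, C8-C6 rises to a double bond, while O7-C8 drops to a single bond and C6-C9 drops to a single bond. In formaldehyde, C2-O4 drops to a single bond. The product has a new six-membered ring of C8, C6, C9, O4, C2 and O7. In it C2 is a methylene between two oxygens, C9 is a carbonyl carbon with O10 outside the ring and O4 in it, and C8 bears the aryl ring and O7. On geometries from B3LYP-D3(BJ)/def2-SVP throughout: electronic energies in the gas phase, with barriers from the complex of the two partners. Counted from the separated molecules this step's barrier at B3LYP-D3(BJ)/def2-SVP is negative, -2.2 kcal/mol: the two first bind to a complex 6.7 kcal/mol below them, and the saddle point still lies below where they started; so the barriers here count from that complex. The depth of the complex is no sharp number here: in a double-zeta basis close partners borrow each other's basis functions, and that lowers both the complex and the transition state by a few kcal/mol against the separated molecules. From B3LYP-D3(BJ)/def2-SVP to ωB97M-V/def2-TZVP this step's barrier goes from 4.5 kcal/mol to 7.7 kcal/mol: by +3.2 kcal/mol. For that change the class's median is +3.2 kcal/mol over 248 steps computed alike; eight of ten lie between +2.1 kcal/mol and +3.8 kcal/mol; this step lies inside that span. For a next step of this class computed alike: add the class's median to the barrier at B3LYP-D3(BJ)/def2-SVP and allow for 1.1 kcal/mol: in eight of ten or more of these steps the sum lay that near the barrier at ωB97M-V/def2-TZVP. For this step the sum is 7.7 kcal/mol and the barrier at ωB97M-V/def2-TZVP 7.7 kcal/mol: 0.0 kcal/mol apart, within the allowance; without the median added the miss is 3.2 kcal/mol; this step is itself among the 248 steps counted.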